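Which bonds change in the step `N#Cc1ccc([C@@H:6]2[CH2:4][C:1](=O)[CH2:7]2)cc1>>N#Cc1ccc([CH:6]=[CH2:7])cc1.O=[C:1]=[CH2:4]`, and what stands on each reacting atom? A phenyl ring with a cyano group in the para position sits on C6, which also bears one hydrogen; an oxygen is double-bonded to C1; C4 and C7 are methylene carbons, each bonded to both C1 and C6. The step drawn here, read from left to right, is a [2+2] cycloreversion of a cyclobutanone to a ketene and an alkene. The reactant `N#Cc1ccc([CH:6]2[CH2:4][C:1](=O)[CH2:7]2)cc1` is a single molecule with a four-membered ring of carbon atoms, a ketone whose ring bears the aryl group. The product side holds two molecules: `[CH2:7]=[CH:6]c1ccc(C#N)cc1` is the alkene, para-cyanostyrene, and `[CH2:4]=[C:1]=O` is the unsubstituted ketene. Two bonds break, C4-C6 and C7-C1. No new bond joins a pair of atoms that were apart in the reactant. C4-C1 rises to a double bond, and C6-C7 rises to a double bond. In the ketene, C1 has double bonds to the oxygen and to C4, and C4 is a terminal methylene carbon with two hydrogens. In the alkene, C7 is the terminal methylene carbon, and C6 is the carbon that bears the aryl group. The comparison is of electronic energies in the gas phase; only the level of the energy changes: the geometries are those of B3LYP-D3(BJ)/def2-SVP; by reaction energy is meant the difference between the separate, relaxed molecules of the two sides. At B3LYP-D3(BJ)/def2-SVP this step's reaction energy is 23.4 kcal/mol; at B3LYP-D3(BJ)/def2-TZVP it is 17.3 kcal/mol; the shift is -6.1 kcal/mol. Among the 53 steps counted for this class, the median shift is -6.6 kcal/mol, with eight of ten between -7.3 kcal/mol and -6.1 kcal/mol; this step is among those counted and lies at the upper end of that span. For a further step in this class, the estimate of the reaction energy at B3LYP-D3(BJ)/def2-TZVP is the value at B3LYP-D3(BJ)/def2-SVP less 6.6 kcal/mol, usually to within 0.7 kcal/mol (how far the span above reaches from its median); what the margin covers is the shift's spread among the counted steps, not the error of either level. Worked on this step, 23.4 kcal/mol less 6.6 kcal/mol makes 16.8 kcal/mol, against 17.3 kcal/mol at B3LYP-D3(BJ)/def2-TZVP, 0.5 kcal/mol away, inside the margin.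

How often such an estimate holds was counted on some computed cases of the class; for further cases it may hold less often.

B3LYP-D3(BJ)/def2-TZVP puts this step's reaction energy too low: on the same geometries ωB97M-V/def2-TZVP gives +24.4 kcal/mol.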